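Start with the groups on the atoms that matter in `COc1ccccc1[C@@H:1]1[CH2:8][C:4](=O)[O:3]1>>COc1ccccc1[CH:1]=[CH2:8].O=[C:4]=[O:3]`: C1 carries an aromatic ring with a methoxy group on the ring carbon next to the point of attachment, plus one hydrogen; C8 is a plain methylene; and C4 is a carbonyl carbon joined to O3. The step drawn here, read from left to right, is a loss of carbon dioxide from a beta-lactone ([2+2] cycloreversion to an alkene).

The reactant `COc1ccccc1[C@@H:1]1[CH2:8][C:4](=O)[O:3]1` is a four-membered lactone, with C1, C8, C4 and O3 making up the ring and the ester group built into it. C1 is the benzylic carbon, bonded to the ring oxygen O3 and to C8, and it is the one stereocentre in the molecule. C8 bears two hydrogens and stands between C1 and C4. C4 bears no hydrogen; its bonds go to C8, to O3 and to the carbonyl oxygen outside the ring. All four ring bonds change in this step. Two of them break: C8-C4, the bond from the methylene to the carbonyl carbon, and C1-O3, the bond from the benzylic carbon to the ring oxygen. The other two stay in place: C8-C1 rises to a double bond, and O3-C4 rises to a double bond. The aromatic ring and its methoxy group keep all their bonds as drawn. The alkene `[CH2:8]=[CH:1]c1ccccc1OC` has a new vinyl group on the aromatic ring, with C1 bearing the ring and one hydrogen and C8 as its methylene end, and it has no stereocentre. In `O=[C:4]=[O:3]`, C4 bears two double bonds to oxygen, one of them to O3.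

Gas phase, electronic energies, barriers from the reactant at its lowest located minimum; the geometries come from B3LYP-D3(BJ)/def2-SVP. At B3LYP/def2-SVP this step's barrier is 31.6 kcal/mol, at B3LYP-D3(BJ)/def2-SVP 31.1 kcal/mol: a move by -0.5 kcal/mol. Eight of ten of the 166 steps of its class computed alike show a move between -1.3 kcal/mol and -0.5 kcal/mol, with a median of -0.8 kcal/mol: this step lies at the upper edge of that span. A next step of this class computed alike: its barrier at B3LYP/def2-SVP plus the class's median, give or take 0.5 kcal/mol, is what to expect at B3LYP-D3(BJ)/def2-SVP: it held in eight of ten or more of these steps. Tried on this step: 30.8 kcal/mol expected, 31.1 kcal/mol found at B3LYP-D3(BJ)/def2-SVP: off by 0.3 kcal/mol, inside the allowance.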